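What exactly is "the barrier" of this step, when one saddle point can be quoted as several numbers?

Let us begin with the structures as drawn: `c1(S(Cc2ncc(C)c(OC)[c:3]2[O-:4])(=O)=O)nc2c([nH]1)ccc(OC)c2.[CH3:2][Cl:8]>>C(c1[c:3](c(c(cn1)C)OC)[O:4][CH3:2])S(c1nc2c(ccc(OC)c2)[nH]1)(=O)=O.[Cl-:8]`. O4 carries the negative charge and sits on the ring carbon C3. One ring neighbour of C3 bears a methoxy group, and the other bears the methylene that links the ring to the sulfonyl group. C2 is a methyl carbon with three hydrogens and Cl8 on it. Between the two sides, the O4-C2 bond forms and the C2-Cl8 bond breaks.

The drawing shows a substitution of halide by an aryloxide.

That gives us one saddle point and three questions. How high does it stand? How does the number shift with the kind of energy? From where is it counted?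

We need a convention for the numbers: the measure is gas-phase electronic energy, from the isolated molecules, save where noted. Both energies and geometries were taken from the neural network potential OrbMol v2.

In the calculation the step has a barrier of 19.7 kcal/mol, in electronic energy, above the separated molecules. The treatment of low modes after Grimme gives each vibration an entropy between that of a harmonic oscillator and that of a free rotor, closer to the rotor the softer the vibration, and it leaves zero-point energy and enthalpy harmonic. The barrier measured from the separate molecules climbs by 12.9 kcal/mol when free energy (low modes after Grimme, at 298 K and 1 atm) replaces electronic energy. Written as a barrier of its own, this is a barrier of 32.6 kcal/mol, in free energy, above the separated molecules. The barrier is that of one initial conformer.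

Now the zero. Two partners offer two of them: the separated molecules and the pair that they form. Back in electronic energy, the saddle point has a barrier of 19.2 kcal/mol, in electronic energy, above the two partners' complex. The barrier in electronic energy counted from the partners' complex and that counted from the separate molecules lie 0.5 kcal/mol apart, which counts as about the same. In free energy, the step comes to a barrier of 20.3 kcal/mol, in free energy, above the complex of the two partners. The potential mimics ωB97M-V/def2-TZVPD.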